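What could the forecaster see? You have the same view: the structures, the bonds that change, the level, the medium and what was asked. It could see no energy and no distance from the calculation. Here is the reaction as drawn: `C(CC[CH2:8][Br:6])[N:9]1CCC[C@@H]([C@@H]1c1ccccc1)O[C@H](c1cc(C(F)(F)F)cc(C(F)(F)F)c1)C>>c1cccc([C@@H]2[N+:9]3([CH2:8]CCC3)CCC[C@@H]2O[C@@H](C)c2cc(cc(C(F)(F)F)c2)C(F)(F)F)c1.[Br-:6]`. In kind, the step is a displacement of bromide by an amine of the same chain, which closes a ring.

Read the drawing with me. In the reactant, N9 carries a four-carbon chain, and C8, the terminal carbon of that chain, bears Br6. N9-C8 forms and C8-Br6 breaks. The product is a cation with a new five-membered ring, beside a bromide ion.

So what can you reason from the structures alone? The forecaster reasoned that two neutral groups would become an ion pair. It argued that only the cation and anion would stabilise that charge. The forecaster thought that this charge separation would push the barrier up. It judged that the tether would offset part of this cost. The forecaster reasoned that C8 would be open to attack as a primary carbon, and that the tether would hold N9 close. Closing a five-membered ring should cost little. Bromide should be a good leaving group. The forecaster thought that the groups next to N9 would add some cost.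

What about the geometry? The forecaster expected a fairly late transition state. C8-Br6 should be stretched well past its normal length. N9-C8 should be close to a finished bond.

Now turn to the calculation. A neural network potential named OrbMol v2 yielded the energies and geometries. The measure is gas-phase free energy (1 atm, 298 K, low modes after Grimme), from the minimum at the start of the path, except where stated.

How high is the climb? This step has a barrier of 23.9 kcal/mol. The blind guess of 23.0 kcal/mol for the barrier lies 0.9 kcal/mol under the calculated value. And the energy balance of the step? Next comes a reaction energy of -1.7 kcal/mol, between the path's two minima, with the products together as an ion pair. A single starting conformer lies behind the barrier.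

Now for the bonds. Bond orders are Wiberg values, computed with GFN2-xTB. Take N9-C8, the new bond. The product has N9-C8 measuring 1.53 Å in the path's last minimum. The saddle point carries a bond order of 0.33 for N9-C8 at the saddle point and an N9-C8 distance of 2.04 Å at the transition state. The forecast of 2.07 Å for N9-C8 is 0.03 Å longer than the calculated value. Even so, by both length and bond order, N9-C8 is less fully formed at the saddle point than the guess "close to a finished bond" suggested.

And the bond that breaks? The reactant has C8-Br6 at 1.95 Å at the start of the path. The saddle point carries a bond order of 0.55 for C8-Br6 in the transition state and a C8-Br6 distance of 2.49 Å at the saddle point. The guess of 2.55 Å for C8-Br6 is 0.06 Å longer than the calculated value. The potential stands in for ωB97M-V with def2-TZVPD.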